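`CC[C:1]#[N+:7][N-:8]C.C1COC([C:5]#[N:3])O1`

Ethyl sits on C1, methyl on N8, and a saturated ring with two oxygen atoms on C5 in the reaction as drawn: `CC[C:1]#[N+:7][N-:8]C.C1COC([C:5]#[N:3])O1>>CC[c:1]1[n:7][n:8](C)[c:5](C2OCCO2)[n:3]1`.

As drawn, from left to right, this step is a 1,3-dipolar cycloaddition of a nitrile imine to a nitrile.

What are the two molecules on the left? The nitrile imine `CC[C:1]#[N+:7][N-:8]C` is an open chain in which C1 is joined by a triple bond to N7. N7 bears the positive formal charge and is joined to N8, which bears the negative one. The nitrile `[N:3]#[C:5]C1OCCO1` holds its triple bond between C5 and N3. Its ring has five atoms, two of them oxygen, and the ring carbon bonded to the cyano group carries both oxygens.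

What stands on the right? The product `CC[c:1]1[n:3][c:5](C2OCCO2)[n:8](C)[n:7]1` is one neutral molecule with two rings. The new ring runs C1, N7, N8, C5, N3 and back to C1. It consists of three nitrogen atoms and two carbons.

Which bonds differ between the two sides? Two bonds are new: C1-N3 forms and N8-C5 forms. No bond is gone. C1-N7 and N3-C5, drawn triple on the left, are ring bonds on the right, and the formal charges of N7 and N8 belong to the left side alone.

The energies are electronic, in the gas phase; a reaction energy is the difference between the separate, relaxed molecules of the two sides; the two levels differ in how the energy is computed, not in the structures: the geometries are those of B3LYP-D3(BJ)/def2-SVP. From B3LYP/def2-SVP to B3LYP-D3(BJ)/def2-SVP this step's reaction energy goes from -84.1 kcal/mol to -90.2 kcal/mol; that is a shift of -6.1 kcal/mol. Over 63 counted steps of this class, the same change of level shifts the reaction energy by -6.2 kcal/mol in the median, by -7.2 kcal/mol to -4.5 kcal/mol in eight of ten; among those counted, this step lies inside that span. For a further step of this class, the reaction energy at B3LYP-D3(BJ)/def2-SVP is estimated as the one at B3LYP/def2-SVP less 6.2 kcal/mol, allowing 1.7 kcal/mol, that span's farthest reach from its median; the margin is on the shift between the two levels alone, not on how accurate either level is. For this step the rule yields -84.1 kcal/mol less 6.2 kcal/mol, that is -90.3 kcal/mol, against -90.2 kcal/mol at B3LYP-D3(BJ)/def2-SVP; the difference, 0.1 kcal/mol, is inside the margin.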